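In the reaction as drawn, `C[C:4]1=[N+:1]([O-:5])CCC1.FC(F)(F)[N:7]=[CH2:2]>>C[C@@:4]12CCC[N:1]1[O:5][CH2:2][N:7]2C(F)(F)F`, a methyl group sits on C4 and a trifluoromethyl group sits on N7.

The step drawn here, read from left to right, is a 1,3-dipolar cycloaddition of a nitrone to an imine.

What are the two molecules on the left? The nitrone `C[C:4]1=[N+:1]([O-:5])CCC1` is a five-membered ring of one nitrogen and four carbons. In it C4 is double-bonded to N1, which bears a positive formal charge, and O5 on N1 bears a negative one. The imine `[CH2:2]=[N:7]C(F)(F)F` is an open chain in which C2, a methylene end, is double-bonded to N7.

What stands on the right? The product `C[C@@:4]12CCC[N:1]1[O:5][CH2:2][N:7]2C(F)(F)F` is a neutral molecule of two five-membered rings that share one bond. The shared bond is C4-N1.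

Which bonds are new? Two bonds form: C4-N7 and O5-C2. The new ring runs through C4, N7, C2, O5 and N1.

What is gone? Both double bonds are gone: C4-N1 drops to a single bond, and N7-C2 drops to a single bond. The formal charges on N1 and O5 are gone as well.

What sits at the reacting atoms in the product? C4 is a stereocentre drawn with the methyl group, a ring methylene carbon, N1 and N7 as its neighbours. N7 bears the trifluoromethyl group between C4 and C2, and C2 stands between O5 and N7 with its two hydrogens.

A reaction energy is the difference between the separate, relaxed molecules of the two sides; the geometries come from B3LYP-D3(BJ)/def2-SVP and stay the same at both levels; the comparison is of electronic energies in the gas phase.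

From B3LYP/def2-SVP to B3LYP-D3(BJ)/def2-SVP this step's reaction energy goes from -15.8 kcal/mol to -24.3 kcal/mol: the reaction energy shifts by -8.5 kcal/mol.

For this class (73 counted steps), the median shift is -7.5 kcal/mol, with eight of ten between -8.5 kcal/mol and -6.2 kcal/mol; this step, one of those counted, lies at the lower end of that span.

For a further step in this class, take 7.5 kcal/mol off the value at B3LYP/def2-SVP, and the result estimates that step's reaction energy at B3LYP-D3(BJ)/def2-SVP, with a margin of 1.3 kcal/mol, that span's farthest reach from its median; what the margin covers is the shift's spread among the counted steps, not the error of either level.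

On this step: -15.8 kcal/mol less 7.5 kcal/mol gives -23.3 kcal/mol, where B3LYP-D3(BJ)/def2-SVP gives -24.3 kcal/mol, 1.0 kcal/mol away, inside the margin.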